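`CC(=O)[C:2]#[N+:8][S-:1].C1C[C:6](=[O:5])C1`

An acetyl group sits on C2, one end of the nitrile sulfide, and C6, the carbonyl carbon of the other partner, is a member of a four-membered carbon ring: `CC(=O)[C:2]#[N+:8][S-:1].C1C[C:6](=[O:5])C1>>CC(=O)[C:2]1=[N:8][S:1][C:6]2(CCC2)[O:5]1`. The step drawn here, read from left to right, is a 1,3-dipolar cycloaddition of a nitrile sulfide to a carbonyl group.

Two molecules stand on the left. One is `CC(=O)[C:2]#[N+:8][S-:1]`, a three-atom chain of C2, N8 and S1, with a triple bond from C2 to N8, a formal plus charge on N8 and a formal minus charge on S1. The other is cyclobutanone, `[O:5]=[C:6]1CCC1`, with its ketone double bond between C6 and O5. One molecule stands on the right, `CC(=O)[C:2]1=[N:8][S:1][C:6]2(CCC2)[O:5]1`, and it carries no formal charges. Two bonds are new there: C2-O5 joins the carbon end of the chain to the ketone oxygen, and S1-C6 joins the sulfur end of the chain to the ketone carbon. Neither partner loses a bond outright. C2-N8, a triple bond on the left, is drawn as a double bond on the right, and O5-C6 drops to a single bond. The new ring has five atoms: C2, N8, S1, C6 and O5. C6 belongs to this ring and to the four-membered ring, which makes it a spiro centre.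

Geometries, harmonic frequencies and energies are all computed at B3LYP-D3(BJ)/def2-SVP in the gas phase; for both reaction energies the reactant side's energy is taken off the product side's: a difference between the separate, relaxed molecules of the two sides; throughout this class two molecules become one; each species counts as an ideal gas at 1 atm, 298.15 K. This step's reaction energy: -32.0 kcal/mol in electronic energy, -13.7 kcal/mol in free energy; the correction is +18.3 kcal/mol. +15.7 kcal/mol is the entropy term by itself: two freely moving molecules have become one, which trades translation and rotation for vibration; beside the entropy term stands +2.6 kcal/mol of zero-point energy and thermal enthalpy. Taking every class together, over 22,021 computed steps in which two molecules become one, none larger than 28 non-hydrogen atoms, the median correction is +18.1 kcal/mol, four in five from +16.1 kcal/mol to +19.7 kcal/mol; without a class to go by, the estimate is the electronic reaction energy plus 18.1 kcal/mol, give or take 2.0 kcal/mol. That margin comes from the classes counted, most of them cycloadditions, and does not hold for every class: many steps that join two molecules add only about 15 kcal/mol. In this one class 63 steps are counted: median correction +17.1 kcal/mol, four fifths of them between +15.7 kcal/mol and +18.1 kcal/mol; this step's own correction lies over that range. For a further step of the class: add 17.1 kcal/mol to its electronic reaction energy to obtain the one in free energy; margin 1.4 kcal/mol (how far that range reaches from its median); it is the correction's spread that the margin measures: how accurate the reaction energy is at this level is another matter. Worked on this step, the rule by the count of molecules gives -13.9 kcal/mol; computed: -13.7 kcal/mol; 0.2 kcal/mol apart, inside the count's margin of 2.0 kcal/mol. The class's rule yields -32.0 kcal/mol plus 17.1 kcal/mol, that is -14.9 kcal/mol, and leaves 1.2 kcal/mol to the computed -13.7 kcal/mol: inside the class's margin of 1.4 kcal/mol; of the two the rule by the count of molecules lands nearer; since the class's margin is the longer side of the class's range, a step beyond the end nearer the median can still lie inside that margin. For steps of this kind the more reliable ωB97M-V/def2-TZVP puts the electronic reaction energy about 10 kcal/mol lower than B3LYP-D3(BJ)/def2-SVP does, which would make it about -42 kcal/mol for this step.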